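`CO/[CH:9]=[CH:1]/[CH:6]=[CH2:4].C[C:7](C1CC1)=[S:2]`

Let us start with the ring on the board: six atoms, C9, C1, C6, C4, S2 and C7. Here is the cyclopropyl member as drawn: `CO/[CH:9]=[CH:1]/[CH:6]=[CH2:4].C[C:7](C1CC1)=[S:2]>>CO[C@H:9]1[CH:1]=[CH:6][CH2:4][S:2][C@:7]1(C)C1CC1`. C9-C7 forms and C4-S2 forms, two new bonds that close the ring. C1-C6 rises to a double bond, while C9-C1, C6-C4 and C7-S2 each drop to a single bond.

Now we make one change. The 2-furyl member keeps the diene `C=C/C=C/OC` and swaps the cyclopropyl group on C7 for a 2-furyl group, giving the partner `C[C:7](=[S:2])c1ccco1`. The group stands directly on C7, an atom that gains a bond. What does this do to the barrier? How far has each new bond come at the transition state? Where does the step end?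

We begin with the energies. The setting, unless another is named: electronic energy, ωB97M-V/def2-TZVP//B3LYP-D3(BJ)/def2-SVP, the gas phase, with a barrier measured from the separated molecules. The members are compared by their exo transition states, and the endo ones are left out. In the calculation, going from the cyclopropyl member to the 2-furyl member lowers the barrier in electronic energy above the separated molecules at ωB97M-V/def2-TZVP//B3LYP-D3(BJ)/def2-SVP in the gas phase by 2.4 kcal/mol, from 15.9 kcal/mol to 13.5 kcal/mol.

Now we look at each transition state. The bond orders are of Wiberg's kind, in the IAO basis, at B3LYP-D3(BJ)/def2-SVP. The group sits on C7. How far has C9-C7 come in each member? In the optimised structures, the share of its change in bond order that C9-C7 has made at the transition state of the 2-furyl member, 25%, is smaller than that at the transition state of the cyclopropyl member, 32%. Then we turn to the other new bond, at the far end of the ring. For this one, the calculation has it that the share of its change in bond order that C4-S2 has made at the transition state of the 2-furyl member, 68%, is larger than that at the transition state of the cyclopropyl member, 50%. Reading each member on its own, at the transition state of the cyclopropyl member, C9-C7 is less advanced than C4-S2, and at the transition state of the 2-furyl member, C9-C7 is less advanced than C4-S2.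

How evenly do the two bonds change? In the computed structures, the synchronicity at the transition state of the 2-furyl member, 0.54, is smaller than that at the transition state of the cyclopropyl member, 0.77. And where on the path do these saddle points stand? Computed along the path, the transition state is central in both members. Where does the step end? From the calculation, the reaction energy in electronic energy between the separate, relaxed molecules of the two sides at ωB97M-V/def2-TZVP//B3LYP-D3(BJ)/def2-SVP in the gas phase for the cyclopropyl member, -30.8 kcal/mol, and that for the 2-furyl member, -31.1 kcal/mol, are about the same.

One more look at the barriers: the barrier in electronic energy above the separated molecules at B3LYP-D3(BJ)/def2-SVP in the gas phase for the cyclopropyl member, 9.7 kcal/mol, is higher than that for the 2-furyl member, 7.2 kcal/mol. Does the barrier go along with the share of its change that C4-S2 has made?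

In this pair the lower barrier in electronic energy above the separated molecules at ωB97M-V/def2-TZVP//B3LYP-D3(BJ)/def2-SVP in the gas phase goes with the larger share of its change in bond order that C4-S2 has made at the transition state.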